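`C[Si](C)(C)/[CH:1]=[CH:8]/[CH2:6][B:3](Cl)Cl>>C[Si](C)(C)[C@H:1]([CH:8]=[CH2:6])[B:3](Cl)Cl`

`Cl[B:3](Cl)[CH2:6]/[CH:8]=[CH:1]/c1ccncc1>>Cl[B:3](Cl)[C@@H:1](c1ccncc1)[CH:8]=[CH2:6]`

The two reactions drawn here belong to one class: read from left to right, each is a 1,3-borotropic shift of an allylboron compound.

Both reactions share one reacting frame: a chain of three carbon atoms, C6, C8 and C1. C6 is a methylene carbon bound to the boron atom B3, which also carries two chlorine atoms. C8 and C1 each carry one hydrogen and are joined by a double bond. The same bond changes run through both reactions: the new bond B3-C1 forms and B3-C6 breaks, C6-C8 rises to a double bond, and C8-C1 drops to a single bond. The two reactions differ in one group, and it sits directly on C1, an atom that gains a bond to boron. The trimethylsilyl member has a trimethylsilyl group there, bound through its silicon atom. The 4-pyridyl member has a 4-pyridyl ring there, bound through the ring carbon opposite the ring nitrogen. Each product has the dichloroboryl group on C1, which also bears one hydrogen, the changed group and a vinyl group made up of C8 and the terminal methylene C6. C1 is a stereocentre in each product, drawn as a single configuration.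

No structure is optimised anew for the other kind of energy: geometries and harmonic frequencies are those of B3LYP-D3(BJ)/def2-SVP; a barrier means, for both members, the height above the reactant at its lowest located minimum; gaps of 1.0 kcal/mol or less are left uncalled; the barriers are given at B3LYP-D3(BJ)/def2-SVP, in the gas phase, all of them; for the free energies every molecule counts as an ideal gas at 1 atm and 298.15 K.

In electronic energy, the trimethylsilyl member has a barrier of 21.2 kcal/mol and the 4-pyridyl member one of 26.0 kcal/mol, a gap of 4.8 kcal/mol with the trimethylsilyl member as the lower.

The trimethylsilyl member comes to a barrier of 23.8 kcal/mol in free energy, the 4-pyridyl member to one of 28.2 kcal/mol; the trimethylsilyl member's is the lower by 4.4 kcal/mol.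

The trimethylsilyl member's barrier moves by +2.6 kcal/mol from electronic energy to free energy, the 4-pyridyl member's by +2.2 kcal/mol: the gap (the 4-pyridyl member's barrier less the trimethylsilyl member's) goes from +4.8 kcal/mol to +4.4 kcal/mol and so moves by 0.4 kcal/mol.

With 90 pairs of 91 reactions of this class counted, by size, the median move is 2.5 kcal/mol for a barrier and 0.6 kcal/mol for a gap, and eight gaps of ten move by 1.0 kcal/mol or less; among the 56 pairs with a called gap in electronic energy the order is the same in free energy for 52, the other way round for none and too close to call for 4; the count takes in this pair too.

Where a further pair of the class comes in, the gap in electronic energy stands for the gap in free energy, give or take 1.0 kcal/mol in eight cases of ten; against a gap's 0.6 kcal/mol, a barrier's own median move is 2.5 kcal/mol: twice as much or more; the 1.0 kcal/mol comes from the spread of the gaps' moves and says nothing of the error of the harmonic treatment.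

With 0.4 kcal/mol, the move of this pair's gap lies within the allowance of 1.0 kcal/mol; the order of the two holds, with the trimethylsilyl member the lower in electronic energy as in free energy.

How often such an estimate holds was counted on some computed cases of the class; for further cases it may hold less often.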